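`CC(C)/[CH:9]=[CH:1]/[CH:6]=[CH:4]/COC[CH:5]=[CH2:8]`

The isopropyl group sits on C9, and a chain of methylene, ether oxygen and methylene links C4 to C5, as this drawing of the step shows: `CC(C)/[CH:9]=[CH:1]/[CH:6]=[CH:4]/COC[CH:5]=[CH2:8]>>CC(C)[C@H:9]1[CH2:8][C@H:5]2COC[C@H:4]2[CH:6]=[CH:1]1`. C8 is the bare methylene end of the terminal alkene, and C5 carries the tether. In the reactant, the double bonds between C9 and C1 and between C6 and C4 are conjugated, and the chain ties the alkene to them within one molecule.

Two bonds form, C4-C5 and C9-C8. C4-C5 closes a five-membered ring that holds the oxygen. C9-C8 closes a six-membered carbocycle, and the isopropyl group stays on C9. C6-C1 rises to a double bond, while C4-C6, C1-C9 and C5-C8 each drop to a single bond.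

As drawn, from left to right, this step is an intramolecular Diels-Alder reaction.

Two plain questions come before I would quote this step to anyone. How high is the saddle point? And how much does that number move with the choice of level?

The saddle point and the minima on both sides were optimised at B3LYP-D3(BJ)/def2-SVP, and at the saddle point the ring fusion is cis. The levels M06-2X/def2-TZVP and PBE0-D3(BJ)/def2-TZVP are single points on those geometries. Unless the sentence names something else, read every energy as electronic energy at B3LYP-D3(BJ)/def2-SVP in the gas phase and every barrier as measured from the reactant at its lowest located minimum.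

Take the first single-point level: going from B3LYP-D3(BJ)/def2-SVP to M06-2X/def2-TZVP//B3LYP-D3(BJ)/def2-SVP, in electronic energy in the gas phase, raises the barrier, counted from the reactant at its lowest located minimum, by 4.1 kcal/mol. For the second, going from B3LYP-D3(BJ)/def2-SVP to PBE0-D3(BJ)/def2-TZVP//B3LYP-D3(BJ)/def2-SVP, in electronic energy in the gas phase, moves the barrier, counted from the reactant at its lowest located minimum, by 0.8 kcal/mol: the two values count as about the same. As for the height of the saddle point itself, one set of structures, the saddle point and the minima on both sides as optimised at B3LYP-D3(BJ)/def2-SVP, gives a barrier in electronic energy above the reactant at its lowest located minimum in the gas phase of 21.5 kcal/mol at B3LYP-D3(BJ)/def2-SVP, 25.6 kcal/mol at M06-2X/def2-TZVP and 20.7 kcal/mol at PBE0-D3(BJ)/def2-TZVP.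

That leaves the other end of the path, the product with its two new rings set against the open-chain reactant. Where does the product lie? The calculation has a reaction energy that comes to -34.3 kcal/mol between the reactant and the product, each at its lowest located minimum, in electronic energy at B3LYP-D3(BJ)/def2-SVP in the gas phase. Beside it stands a reaction energy that comes to -34.6 kcal/mol between the reactant and the product, each at its lowest located minimum, in electronic energy at M06-2X/def2-TZVP//B3LYP-D3(BJ)/def2-SVP in the gas phase. The third value is a reaction energy that comes to -40.1 kcal/mol between the reactant and the product, each at its lowest located minimum, in electronic energy at PBE0-D3(BJ)/def2-TZVP//B3LYP-D3(BJ)/def2-SVP in the gas phase.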